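Look at what sits around the reacting atoms in `FC(F)[CH2:7][OH:9].CC[N:8]=[C:3](C)C>>FC(F)[CH:7]=[O:9].CC[NH:8][CH:3](C)C`. On the left, C7 bears the difluoromethyl group, H7 and O9, and O9 bears H9. On the right, C3 bears two methyl groups, and N8 bears an ethyl group. The step drawn here, read from left to right, is an uncatalysed transfer of two hydrogens from an alcohol to an imine. Two bonds form, H7-C3 and H9-N8, and two break, H7-C7 and O9-H9. You can also see from the drawing that C7-O9 rises to a double bond and C3-N8 drops to a single bond.

What would you make of those groups? The forecaster expected them to work against the step. The forecaster reasoned that the difluoromethyl group would pull electron density from H7-C7 and make C7 a poor hydride donor. It reasoned that the two methyl groups should make C3 a weaker target for hydride. The forecaster argued that a hydride moving between two carbons with no metal should be costly. The forecaster judged the proton transfer from O9 to N8 to be the cheaper part. It expected H9-N8 to change earlier than H7-C7. The hydride should stand roughly midway between C7 and C3 at the saddle point, which would make the transition state central. The forecaster expected both hydrogens to move in one smooth stage with no intermediate plateau.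

Now follow the path. Unless the sentence names something else, read every energy as electronic energy at B3LYP-D3(BJ)/def2-SVP in the gas phase and every barrier as measured from the complex of the two partners. The bond orders are of Wiberg's kind, in the IAO basis. Keep your eye on the atoms H7 and H9: once 2% of the stretch of the path in which the bonds change lies behind, the electronic energy at B3LYP-D3(BJ)/def2-SVP in the gas phase has come to 15.4 kcal/mol above the complex of the two partners; H7-C3 measures 1.88 Å (bond order 0.05), H9-N8 measures 1.53 Å (0.20), H7-C7 measures 1.10 Å (0.88), O9-H9 measures 1.01 Å (0.67).

Do the bonds change together or one after the other? Along the path O9-H9 and H9-N8 change together, and along the path O9-H9 changes before H7-C7. The blind forecast that H9-N8 would change before H7-C7 along the path holds: along the path H7-C7 lags behind H9-N8. Take H9-N8 and H7-C7: H9-N8 reaches half of its change at 22% of the stretch of the path in which the bonds change, and H7-C7 reaches half of its change at 46% of that stretch. The shape of the path: the blind forecast that the path would run in one stage holds: the path runs in one stage.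

Where does the transition state lie? The transition state comes at 39% of the stretch of the path in which the bonds change. On its place along the way, the blind forecast that the transition state would be central holds: judged by how far the bond changes have come at the transition state, 58% on average (under 40% early, over 60% late), the transition state is central; the per cent of the stretch says where it lies on the way, which is another measure.

How high is the climb? The calculation gives a barrier of 36.6 kcal/mol at ωB97M-V/def2-TZVP//B3LYP-D3(BJ)/def2-SVP in the gas phase, in electronic energy, above the complex of the two partners. Next to it stands a barrier of 31.1 kcal/mol at B3LYP-D3(BJ)/def2-SVP in the gas phase, in electronic energy, above the complex of the two partners. The blind forecast of 36.0 kcal/mol for the barrier in electronic energy above the complex of the two partners at B3LYP-D3(BJ)/def2-SVP in the gas phase lies 4.9 kcal/mol over the calculated value.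

Return to H7 and H9 at the saddle point: once 39% of the stretch of the path in which the bonds change lies behind, the electronic energy at B3LYP-D3(BJ)/def2-SVP in the gas phase has come to 31.1 kcal/mol above the complex of the two partners; H7-C3 measures 1.53 Å (bond order 0.31), H9-N8 measures 1.06 Å (0.75), H7-C7 measures 1.26 Å (0.59), O9-H9 measures 1.62 Å (0.14). By both length and bond order, the hydride lies on the C7 side of the roughly midway position that the forecaster expected. The point at 39% of that stretch is not the path's end: its energy stands 16.3 kcal/mol above the minimum at the product end of the path. The step as a whole carries a 14.8 kcal/mol reaction energy at B3LYP-D3(BJ)/def2-SVP in the gas phase, in electronic energy, between the minima at the two ends of the path.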